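`C[C:2]#[N+:8][S-:4].CO[CH:9]=[CH2:6]>>CO[C@H:9]1[S:4][N:8]=[C:2](C)[CH2:6]1`

`c1ccc([C:2]#[N+:8][S-:4])cc1.CO[CH:9]=[CH2:6]>>CO[C@@H:9]1[S:4][N:8]=[C:2](c2ccccc2)[CH2:6]1`

The pair shown is made of two reactions of a single class: each time, from left to right as drawn, a 1,3-dipolar cycloaddition of a nitrile sulfide to an alkene.

The single change between the two structures is the group on C2: a methyl group in the methyl member, a phenyl group in the phenyl member. On the left-hand side of each reaction stand two separate molecules. One is the nitrile sulfide, in which C2 is triply bonded to N8 and N8 carries S4, with a formal positive charge on N8 and a formal negative charge on S4. The other is the alkene, with a methylene end at C6 and a methoxy group on C9. The right-hand side is one neutral molecule with a five-membered ring. In sequence, the atoms of that ring are C9, S4, N8, C2 and C6. In both members the new bonds are C2-C6 and S4-C9, and no link between two atoms is gone: C2-N8 is triple on the left and double on the right, and C6-C9 is double on the left and single on the right. The formal charges on N8 and S4 are absent from the right-hand side. The changed group is bonded to C2 on both sides, directly on an atom whose bonds change.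

In the solvent model no structure is relaxed again: reactants and products stand as optimised in the gas phase; reaction energies are ranked with their signs, the more negative being the lower, and not ranked at 1.0 kcal/mol or less apart; neither the kind of energy nor the level changes: each number is an electronic reaction energy at B3LYP-D3(BJ)/def2-SVP; one definition serves both members: right-hand side less left-hand side, taken between the separate, relaxed molecules of the two sides.

In the gas phase the reaction energy of the methyl member is -41.9 kcal/mol and that of the phenyl member -42.3 kcal/mol; with a difference of 0.4 kcal/mol no lower member is named.

The methyl member has a reaction energy of -38.8 kcal/mol in a conductor-like polarizable continuum model of acetonitrile, the phenyl member one of -41.0 kcal/mol, so that the phenyl member lies 2.2 kcal/mol lower.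

The difference, the phenyl member's reaction energy less the methyl member's, is what a formal exchange would cost or give: the phenyl member's reaction forwards together with the methyl member's backwards.

From the gas phase to the conductor-like model of acetonitrile, +3.1 kcal/mol is the shift of the methyl member's reaction energy and +1.3 kcal/mol that of the phenyl member's: the difference goes from -0.4 kcal/mol to -2.2 kcal/mol, a change of 1.8 kcal/mol.

From 621 reactions of this class 1,131 pairs were formed and counted: a pair's difference changes by a median of 0.8 kcal/mol, against 2.7 kcal/mol for a reaction energy alone, both as sizes; in eight pairs out of ten the change is 1.6 kcal/mol or less; ranking is possible in the gas phase for 879 pairs: in the conductor-like model of acetonitrile the ranking comes out the same in 811, opposite in 2, too close to call in 66; the pairs counted for the class include this pair.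

Looking ahead to the next pair of this class, no correction is applied: the difference in the gas phase is taken over in the conductor-like model of acetonitrile, and eight times out of ten that misses by 1.6 kcal/mol or less; the lower member stays the lower in 811 of 879 pairs that can be ranked; for a single reaction energy the median shift is 2.7 kcal/mol: at least twice a difference's 0.8 kcal/mol; whether the continuum model is right in itself, these counts do not say.

This pair's own difference changes by 1.8 kcal/mol between the two settings, outside the rule's 1.6 kcal/mol; no ranking can be given in the gas phase; in the conductor-like model of acetonitrile the phenyl member is the lower.

How often such an estimate holds was counted on some computed cases of the class; for further cases it may hold less often.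

B3LYP-D3(BJ)/def2-SVP puts the gas-phase reaction energies too high: on the same geometries ωB97M-V/def2-TZVP gives -49.2 kcal/mol for the methyl member and -50.2 kcal/mol for the phenyl member.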